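Let us start with what is drawn in `Clc1cccc(/[CH:7]=[CH:3]/[O:5][CH2:2][CH:9]=[CH2:8])c1`. C7 carries the chlorophenyl ring and is double-bonded to C3, which sits on the ether oxygen O5. On the other side of O5 hangs a plain allyl group: the methylene C2, then C9, then the terminal methylene C8. To reach `Clc1cccc([C@H:7]([CH2:8][CH:9]=[CH2:2])[CH:3]=[O:5])c1`, C7-C8 forms and O5-C2 breaks. C3-O5 rises to a double bond, C2-C9 rises to a double bond, C7-C3 drops to a single bond and C9-C8 drops to a single bond. The reacting atoms close a ring of six at the transition state, in a chair.

What would one say without a computer? The forecaster reasoned that the aryl group on C7 should stabilise the character developing there and so bring the barrier below that of the unsubstituted parent. It thought the remote chlorine should matter hardly at all. For the reaction energy, the forecaster argued that trading a carbon-carbon double bond for a carbonyl should release energy, but that the conjugation of the alkene with the ring would be given up, so the release should be somewhat reduced.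

Now we need a convention: energies are given in electronic energy at ωB97M-V/def2-TZVP//B3LYP-D3(BJ)/def2-SVP in the gas phase, unless something else is named, and a barrier is counted from the reactant at its lowest located minimum. On those terms our saddle point stands at a barrier of 31.5 kcal/mol in electronic energy above the reactant at its lowest located minimum at ωB97M-V/def2-TZVP//B3LYP-D3(BJ)/def2-SVP in the gas phase. As to the height of the climb, the blind forecast of 26.0 kcal/mol for the barrier in electronic energy above the reactant at its lowest located minimum at ωB97M-V/def2-TZVP//B3LYP-D3(BJ)/def2-SVP in the gas phase was 5.5 kcal/mol too low. The blind forecast of -15.0 kcal/mol for the reaction energy in electronic energy between the separate, relaxed molecules of the two sides at ωB97M-V/def2-TZVP//B3LYP-D3(BJ)/def2-SVP in the gas phase was 1.0 kcal/mol too high, which counts as a hit.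

Next we walk through the kinds of energy. Going from electronic energy to electronic energy with zero-point energy at B3LYP-D3(BJ)/def2-SVP in the gas phase lowers the barrier, counted from the reactant at its lowest located minimum, by 1.5 kcal/mol. Going from electronic energy to enthalpy at B3LYP-D3(BJ)/def2-SVP in the gas phase lowers the barrier, counted from the reactant at its lowest located minimum, by 1.9 kcal/mol. Going from electronic energy to free energy (harmonic, 1 atm) at B3LYP-D3(BJ)/def2-SVP in the gas phase moves the barrier, counted from the reactant at its lowest located minimum, by 0.0 kcal/mol, which counts as about the same. The treatment after Grimme lets each vibration's entropy lie between that of a harmonic oscillator and that of a free rotor, closer to the rotor the softer the vibration, while zero-point energy and enthalpy stay harmonic. With it, the calculation gives a barrier of 31.0 kcal/mol in free energy (low modes after Grimme, 1 M) above the reactant at its lowest located minimum at ωB97M-V/def2-TZVP//B3LYP-D3(BJ)/def2-SVP in the gas phase.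

Finally we keep the geometries and change the level: with the saddle point and the minima on both sides kept as optimised at B3LYP-D3(BJ)/def2-SVP, the barrier in electronic energy above the reactant at its lowest located minimum in the gas phase comes to 26.1 kcal/mol at B3LYP-D3(BJ)/def2-SVP, 31.2 kcal/mol at M06-2X/6-311+G(d,p), 32.5 kcal/mol at M06-2X/def2-TZVP, 30.4 kcal/mol at ωB97X-D/6-311+G(d,p) and 31.5 kcal/mol at ωB97M-V/def2-TZVP.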